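Student: How close can somebody come to the transition state of this ring closure when only the drawn structures are at hand?

Let us begin with what the forecaster could see. It had the reactant `C[C:2]([CH:6]=[C:3]=O)=[C:7](C)C` and the product `C[C:2]12[C:3](=O)[CH:6]1[C:7]2(C)C`, the list of bonds that change, and the level and medium of the calculation. It had no energy, no distance and no bond order. From the drawings anyone can read the following. The reactant is an open chain in which C7 is doubly bonded to C2, C2 is joined to C6, and C6 is doubly bonded to C3, which carries the oxygen. In the product C2-C3 forms and C7-C6 forms. Each new bond closes a three-membered ring, and the two rings share the bond between C2 and C6.

Now the reasoning. The forecaster reasoned that joining a chain of four carbons across its middle is a closure that a thermal pathway would disfavour. It also expected the product with its two fused small rings to lie high above the reactant, so the barrier should be very high. The forecaster thought that the methyl groups would make the alkene the nucleophilic part and that C3 would be the electrophilic centre, so C2-C3 should be the more developed contact at the saddle point. The forecaster reasoned that C7 and C6 would carry no such polarity, so their bond should be considerably longer there. Because the step was expected to cost so much energy, the forecaster concluded that the transition state should be late.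

Next, what the calculation gives, geometry to begin with. The reacting atoms form a ring of four atoms, and the saddle point shows lengths of 1.65 Å for C2-C3 and 2.17 Å for C7-C6 at the transition state. For scale, the finished bicycle has a C2-C3 distance of 1.46 Å at the product end of the path and a C7-C6 distance of 1.51 Å. A word on definitions before we ask how far each bond has come: bond orders are Wiberg bond orders in the IAO basis and charges are IAO charges, at B3LYP-D3(BJ)/def2-SVP. By that count, C2-C3 has made 64% of its change in bond order at the transition state, while C7-C6 has made 37% of its change in bond order. For the pair, the two forming bonds have made 50% of their change in bond order on average. On the course of the path, along the path the bonds change in one stage, and along the path C7-C6 lags behind C2-C3.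

Only now do we need an energy, and the convention comes with it: what follows is electronic energy at ωB97M-V/def2-TZVP on geometries from B3LYP-D3(BJ)/def2-SVP in the gas phase wherever nothing else is named, with each barrier counted from the minimum at the reactant end of the path. The calculation gives a barrier of 58.7 kcal/mol in electronic energy above the minimum at the reactant end of the path at ωB97M-V/def2-TZVP//B3LYP-D3(BJ)/def2-SVP in the gas phase. For the step from end to end it gives a reaction energy of 18.7 kcal/mol in electronic energy between the minima at the two ends of the path at ωB97M-V/def2-TZVP//B3LYP-D3(BJ)/def2-SVP in the gas phase.

That leaves the guesses, one at a time. On the height of the climb, the blind forecast of 50.0 kcal/mol for the barrier in electronic energy above the minimum at the reactant end of the path at ωB97M-V/def2-TZVP//B3LYP-D3(BJ)/def2-SVP in the gas phase came out 8.7 kcal/mol too low. On the contact to the carbonyl carbon, the blind forecast of 1.88 Å for C2-C3 at the transition state came out 0.23 Å too long. On the other new bond, the forecast of 2.18 Å for C7-C6 came out 0.01 Å too long, which counts as a hit. On the place of the saddle point along the path, the blind forecast that the transition state would be late does not hold: this is a central transition state.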